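`Fc1ccc([C:7]2=[C:5](Cl)[C@H:4]3CC[C@@H:6]2[C:1]3=[O:3])cc1`

A chlorine atom on C5 and a phenyl ring with fluorine at its para position on C7 are the groups nearest the reacting carbons in the reaction as drawn: `Fc1ccc([C:7]2=[C:5](Cl)[C@H:4]3CC[C@@H:6]2[C:1]3=[O:3])cc1>>[O+:3]#[C-:1].Fc1ccc([C:7]2=[CH:6]CC[CH:4]=[C:5]2Cl)cc1`. The starting material is a ketone: C1 carries O3 as its carbonyl oxygen and has two carbon neighbours, C4 and C6. Each of these neighbours bears one hydrogen and stands next to one end of a carbon-carbon double bond, C4 beside C5 and C6 beside C7. A chain of two methylene groups joins C4 to C6 as well. In the reaction, C4-C1 breaks and C6-C1 breaks in the same step, and C1 leaves with O3 as carbon monoxide, drawn with a triple bond between those two atoms, a formal negative charge on C1 and a formal positive charge on O3. C4-C5 rises to a double bond, C7-C6 rises to a double bond, and C5-C7 drops to a single bond. The other product is a six-membered carbon ring with two double bonds in it, a diene. C4 and C6 now each bear a double bond in place of their bond to C1.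

A card (a summary in numbers, counted over reactions of one class) of this reaction's class rests on 33 reactions that we have computed ourselves; each is, as drawn, a cheletropic loss of carbon monoxide from a cyclic ketone to a diene; all of them start from a 7-norbornenone with groups on both carbons of the double bond; in all they have 15 to 19 non-hydrogen atoms. Electronic energies throughout, at ωB97M-V/def2-TZVP//B3LYP-D3(BJ)/def2-SVP in the gas phase; barriers are measured from the minimum at the reactant end of the path. The card's median barrier is 38.1 kcal/mol, and eight of ten of its barriers lie between 35.6 kcal/mol and 39.3 kcal/mol. For a member left out, the estimate by the others' median lies 1.2 kcal/mol from its calculated barrier on the mean; it comes within two kcal/mol for 82% of the members. Estimated from the other members alone, this reaction's barrier is 38.1 kcal/mol. This reaction's barrier from the calculation itself is 38.2 kcal/mol. Held against the range that eight in ten of the card's barriers fill, this barrier lies inside it. The estimate is 0.1 kcal/mol too low; this miss is smaller than the card's mean error, 1.2 kcal/mol. The card tells the two breaking bonds by their length: in each of its reactions the shorter one and the longer one; at the saddle point, in eight of ten of the card's reactions the shorter breaking bond (C6-C1 here) measures between 1.96 Å and 2.10 Å; the card's estimate is 2.05 Å, the calculated length 2.05 Å; in eight of ten of the card's reactions the longer breaking bond (C4-C1 here) measures between 2.11 Å and 2.27 Å; the card's estimate is 2.15 Å, the calculated length 2.16 Å.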